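`C[C:7](=[O:4])[C:6](C1CCC1)=[C:2]=[O:8].C[CH:3]=[O:5]`

What does exchanging the methyl group on C3 of an aldehyde for a trifluoromethyl group do to the barrier and the transition state of its ring-forming addition to an acylketene?

The reaction of the methyl member is drawn as `C[C:7](=[O:4])[C:6](C1CCC1)=[C:2]=[O:8].C[CH:3]=[O:5]>>C[C:7]1=[C:6](C2CCC2)[C:2](=[O:8])[O:5][C@H:3](C)[O:4]1`. The aldehyde is `C[CH:3]=[O:5]` in the methyl member and `[O:5]=[CH:3]C(F)(F)F` in the trifluoromethyl member. C3 is the aldehyde carbon, and it carries a hydrogen, O5 and the group that varies. The change therefore sits directly on an atom that gains a bond. The other partner, `C[C:7](=[O:4])[C:6](=[C:2]=[O:8])C1CCC1`, is the same in both members. In it C7 carries a methyl group and the ketone oxygen O4, C2 is the ketene carbon bearing O8, and C6, which carries the cyclobutyl ring, stands between C7 and C2.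

Two bonds form, O4-C3 and C2-O5. C3-O5, O4-C7 and C6-C2 each drop to a single bond, and C7-C6 rises to a double bond. The product `CC1=C(C2CCC2)C(=O)O[C@H](C)O1` holds a six-membered ring.

From these structures the forecaster reasoned that the addition of O4 to C3 would be the demanding one of the two new bonds. It expected the ketene carbon C2 to need little help from O5. The forecaster thought that a trifluoromethyl group would pull electron density away from C3 and make that carbon a much better acceptor for O4. It reasoned that the same group would reduce the donor ability of O5, and that this loss would matter less at so electrophilic a carbon as C2. A methyl group was thought to do the opposite on both counts. The forecaster expected the trifluoromethyl aldehyde to react over a clearly lower barrier, and it guessed a size for the gap.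

What follows is electronic energy at ωB97M-V/def2-TZVP on geometries from B3LYP-D3(BJ)/def2-SVP in the gas phase wherever nothing else is named, with each barrier counted from the separated molecules. The blind forecast that the trifluoromethyl member would have the lower barrier holds: the barrier in electronic energy above the separated molecules at ωB97M-V/def2-TZVP//B3LYP-D3(BJ)/def2-SVP in the gas phase for the trifluoromethyl member, 5.0 kcal/mol, is lower than that for the methyl member, 6.3 kcal/mol. The blind forecast of 3.0 kcal/mol for the gap by which the trifluoromethyl member would lie below the other, both barriers taken in electronic energy above the separated molecules at ωB97M-V/def2-TZVP//B3LYP-D3(BJ)/def2-SVP in the gas phase, came out 1.7 kcal/mol too large, which counts as a hit. In the calculation, the barrier in electronic energy above the separated molecules at ωB97M-V/def2-TZVP//B3LYP-D3(BJ)/def2-SVP in the gas phase of the methyl member lies 1.3 kcal/mol above that of the trifluoromethyl member.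

Now the transition states. The bond to ask about next is O4-C3, at the atom that carries the varied group. O4-C3 at the transition state of the trifluoromethyl member, 1.98 Å, is shorter than that bond at the transition state of the methyl member, 2.26 Å. The other new bond is C2-O5, and each member has its own relation between the two distances: O4-C3 at the transition state of the trifluoromethyl member, 1.98 Å, is shorter than C2-O5, 2.12 Å, and O4-C3 at the transition state of the methyl member, 2.26 Å, is longer than C2-O5, 2.09 Å.

How far have the bonds come? Bond orders are Wiberg bond orders in the IAO basis, at B3LYP-D3(BJ)/def2-SVP. The two members are about the same in the C2-O5 distance and the synchronicity, all at the transition state. Taking both new bonds at once, the mean share of their change in bond order that the two forming bonds have made at the transition state of the trifluoromethyl member, 23%, is larger than that at the transition state of the methyl member, 17%. On the position along the path, the transition state is early in both members.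

At the end of the step, the reaction energy in electronic energy between the separate, relaxed molecules of the two sides at ωB97M-V/def2-TZVP//B3LYP-D3(BJ)/def2-SVP in the gas phase for the trifluoromethyl member, -34.9 kcal/mol, is lower than that for the methyl member, -33.3 kcal/mol. A second pair of barriers comes with the optimised structures: the barrier in electronic energy above the separated molecules at B3LYP-D3(BJ)/def2-SVP in the gas phase for the methyl member, 2.4 kcal/mol, is higher than that for the trifluoromethyl member, 0.6 kcal/mol.

Does the O4-C3 distance at the transition state go along with the barrier in this pair?

In this pair the lower barrier in electronic energy above the separated molecules at ωB97M-V/def2-TZVP//B3LYP-D3(BJ)/def2-SVP in the gas phase goes with the shorter O4-C3 distance at the transition state.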